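Look at `C[n:3]1[n:6][n:4][c:9](CC(F)(F)F)[n:8]1>>C[N-:3][N+:8]#[C:9]CC(F)(F)F.[N:6]#[N:4]`: the bonds to break are C9-N4 and N3-N6, and no link has to be made between atoms that start apart. As drawn, from left to right, this step is a loss of dinitrogen from a 2,5-disubstituted tetrazole to a nitrile imine.

The starting tetrazole, `C[n:3]1[n:6][n:4][c:9](CC(F)(F)F)[n:8]1`, is a five-membered ring of four nitrogens and one carbon. Going round it, N3 is joined to N6, N6 to N4, N4 to C9, C9 to N8, and N8 back to N3. N3 carries a methyl group. C9 carries a methylene group, and that methylene carries a trifluoromethyl group. N4, N6 and N8 carry no substituent. N8 is the ring atom between the two substituted positions, bonded to both N3 and C9. N6 and N4 are bonded to each other, and neither is bonded to N8.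

Cutting C9-N4 and N3-N6 opens the ring at two places and divides it into two parts. One part is the pair N6 and N4, which leaves as dinitrogen, `[N:6]#[N:4]`, with N6-N4 now a triple bond. The other part is the open chain of the nitrile imine, `C[N-:3][N+:8]#[C:9]CC(F)(F)F`. In it C9-N8 is a triple bond, N8 bears a formal positive charge, and N3 bears a formal negative charge next to its methyl group. C9 keeps its methylene group, and N3 stays joined to N8. The carbon-fluorine bonds and the methyl group's bond to N3 take no part in the change as drawn.

On geometries from B3LYP-D3(BJ)/def2-SVP throughout: electronic energies in the gas phase, with barriers from the reactant at its lowest located minimum. Between M06-2X/def2-TZVP and ωB97M-V/def2-TZVP this step's barrier moves by +0.7 kcal/mol: from 51.7 kcal/mol to 52.4 kcal/mol. Over 125 steps of the class, computed alike, that change has a median of +1.2 kcal/mol; its middle eight tenths run from +0.7 kcal/mol to +1.9 kcal/mol: this step lies at the lower edge of that span. In eight of ten or more of these steps the class's median, added to the barrier at M06-2X/def2-TZVP, gave the barrier at ωB97M-V/def2-TZVP to within 0.7 kcal/mol: on a next step of the class computed alike allow for that much. Tried on this step: 52.9 kcal/mol expected, 52.4 kcal/mol found at ωB97M-V/def2-TZVP: off by 0.5 kcal/mol, inside the allowance.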